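`FC(F)(F)/[CH:6]=[CH:1]/[CH+]/[CH:9]=[CH:3]/F`

Which bonds change in this fluorinated cation, what does each reacting carbon bear afterwards, and what barrier does the step have? A fluorine atom sits on C3 and a trifluoromethyl group on C6, the two ends of an open chain of five carbons: `FC(F)(F)/[CH:6]=[CH:1]/[CH+]/[CH:9]=[CH:3]/F>>FC(F)(F)[C@@H:6]1[C@@H:3](F)[CH+:9]C=[CH:1]1`. As drawn, from left to right, this step is a 4 pi electrocyclic ring closure of a pentadienyl cation. C3 also bears one hydrogen and is joined to C9 by a double bond, and C6 also bears one hydrogen and is joined to C1 by a double bond. Both double bonds are drawn trans. C1 and C9 each carry one hydrogen and flank the unlabelled central carbon, which bears one hydrogen and the formal positive charge. The trifluoromethyl carbon is attached to C6 and takes no part in the bond changes; neither does the fluorine on C3. The reactant holds no ring. The bond that closes the ring joins the two ends: C3-C6 forms. In the same step C3-C9 drops to a single bond and C1-C6 drops to a single bond. The product is drawn with a five-membered ring of carbon atoms. C3 now bears its fluorine and its hydrogen beside two ring carbons, and C6 bears its trifluoromethyl group and its hydrogen beside two ring carbons. Both are drawn as stereocentres. The formal positive charge is drawn on C9, next to C3, and the one double bond of the ring joins C1 to the central carbon. Electronic energies in the gas phase, barriers from the reactant at its lowest located minimum; both levels on geometries from B3LYP-D3(BJ)/def2-SVP. The barrier of this step: 14.1 kcal/mol at M06-2X/def2-TZVP; 12.8 kcal/mol at ωB97M-V/def2-TZVP; the move, -1.3 kcal/mol. Eight of ten of the 188 steps of its class computed alike show a move between -1.7 kcal/mol and -0.8 kcal/mol, with a median of -1.2 kcal/mol: this step lies inside that span. For a next step of this class computed alike: add the class's median to the barrier at M06-2X/def2-TZVP and allow for 0.5 kcal/mol: in eight of ten or more of these steps the sum lay that near the barrier at ωB97M-V/def2-TZVP. For this step the sum is 12.9 kcal/mol and the barrier at ωB97M-V/def2-TZVP 12.8 kcal/mol: 0.1 kcal/mol apart, within the allowance; taken as it is, the barrier at M06-2X/def2-TZVP misses that at ωB97M-V/def2-TZVP by 1.3 kcal/mol; this step is itself among the 188 steps counted.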